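`O=[S:5]1(=O)[CH2:7][CH:1]=[CH:8][C@H:4]1c1c(F)c(F)c(F)c(F)c1F`

S5 carries two oxygens and stands in a five-membered ring between two carbons. On one side lies C7, a methylene group; on the other lies C4, which bears one hydrogen and a pentafluorophenyl ring. C7 is joined to C1, C4 is joined to C8, and C1 and C8 share the double bond of the ring, so each carbon on sulfur stands next to the alkene.

The reaction as drawn is `O=[S:5]1(=O)[CH2:7][CH:1]=[CH:8][C@H:4]1c1c(F)c(F)c(F)c(F)c1F>>O=[S:5]=O.Fc1c(F)c(F)c(/[CH:4]=[CH:8]/[CH:1]=[CH2:7])c(F)c1F`.

The step drawn here, read from left to right, is a cheletropic loss of sulfur dioxide from a 3-sulfolene to a diene.

Reading across the arrow, C7-S5 and C4-S5 both break and sulfur dioxide leaves. C7-C1 rises to a double bond, C8-C4 rises to a double bond, and C1-C8 drops to a single bond. The pentafluorophenyl ring stays on C4 in the diene.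

How high is the saddle point of this step, and how does that height depend on the kind of energy quoted? Where does the step end relative to the reactant?

The height comes first, in the plainest kind of energy. The level is ωB97M-V/def2-TZVP//B3LYP-D3(BJ)/def2-SVP in the gas phase and the energies are given in electronic energy, unless something else is named; a barrier is counted from the reactant at its lowest located minimum. The calculation finds a barrier of 30.4 kcal/mol in electronic energy above the reactant at its lowest located minimum at ωB97M-V/def2-TZVP//B3LYP-D3(BJ)/def2-SVP in the gas phase.

What happens once the vibrations enter through their zero-point energy? The saddle point then stands at a barrier of 28.6 kcal/mol in electronic energy with zero-point energy above the reactant at its lowest located minimum at ωB97M-V/def2-TZVP//B3LYP-D3(BJ)/def2-SVP in the gas phase.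

And the enthalpy? For this kind of energy, the step has a barrier of 29.0 kcal/mol in enthalpy above the reactant at its lowest located minimum at ωB97M-V/def2-TZVP//B3LYP-D3(BJ)/def2-SVP in the gas phase.

What number does free energy give? The same saddle point stands at a barrier of 27.2 kcal/mol in free energy (harmonic, 1 atm) above the reactant at its lowest located minimum at ωB97M-V/def2-TZVP//B3LYP-D3(BJ)/def2-SVP in the gas phase.

That free energy treats every vibration as harmonic, and the soft ones can be handled differently. The treatment of low modes after Grimme gives each vibration an entropy between that of a harmonic oscillator and that of a free rotor, nearer the rotor the softer the vibration, while zero-point energy and enthalpy stay harmonic. With this treatment, the step has a barrier of 27.8 kcal/mol in free energy (low modes after Grimme, 1 atm) above the reactant at its lowest located minimum at ωB97M-V/def2-TZVP//B3LYP-D3(BJ)/def2-SVP in the gas phase.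

What remains is the standard state, which now passes from a pressure to a concentration. The harmonic treatment gives a barrier of 27.2 kcal/mol in free energy (harmonic, 1 M) above the reactant at its lowest located minimum at ωB97M-V/def2-TZVP//B3LYP-D3(BJ)/def2-SVP in the gas phase. The treatment after Grimme gives a barrier of 27.8 kcal/mol in free energy (low modes after Grimme, 1 M) above the reactant at its lowest located minimum at ωB97M-V/def2-TZVP//B3LYP-D3(BJ)/def2-SVP in the gas phase.

Where, then, does the step lead once sulfur dioxide and the diene have formed?

The step has a 10.0 kcal/mol reaction energy in electronic energy between the minima at the two ends of the path at ωB97M-V/def2-TZVP//B3LYP-D3(BJ)/def2-SVP in the gas phase.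

The step shows a -3.2 kcal/mol reaction energy in electronic energy between the minima at the two ends of the path at B3LYP-D3(BJ)/def2-SVP in the gas phase.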